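Faced with `CC(C)/[CH:1]=[S+:4]/[O-:5].NC(=O)[CH:7]=[CH2:3]>>CC(C)[C@H:1]1[S:4][O:5][CH2:3][C@@H:7]1C(N)=O`, the forecaster thought of a three-atom dipole spanning C1, S4 and O5 that would close onto the carbon-carbon double bond.

The step drawn here, read from left to right, is a 1,3-dipolar cycloaddition of a sulfine (a thiocarbonyl oxide) to an alkene.

Partner A is `CC(C)/[CH:1]=[S+:4]/[O-:5]`, which bears C1, S4 and O5, and partner B is `[CH2:3]=[CH:7]C(N)=O`, which bears C3 and C7.

What does the drawing itself show? C1 carries the isopropyl group and one hydrogen, and it is double-bonded to S4. S4 bears a formal positive charge and O5 a formal negative one. In partner B, C7 carries the amide group and C3 is the methylene end. On the right stands a five-membered ring of C1, S4, O5, C3 and C7. Two bonds form, C1-C7 and O5-C3. C1-S4 drops to a single bond, and so does C7-C3.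

Which of the two new contacts should tighten more? The forecaster reasoned that the negatively charged O5 would be the most nucleophilic end of the dipole. It thought that C3 would be an electrophilic position activated by the amide group. The forecaster expected O5-C3 to be the more advanced contact, and it expected C1-C7 to stay distinctly longer.

How high should the pass be? The forecaster judged that sulfines would be fairly reactive dipoles and that partner B would be a moderately activated alkene. It expected the isopropyl group on C1 to push the barrier up. From these thoughts it guessed one value for the barrier.

Where on the path should the transition state sit? The forecaster reasoned that one bond reasonably advanced and the other still trailing would place it roughly midway. It thought that the pi systems would be only partly disrupted there. It expected a central transition state.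

What does the calculation say of the path itself? The path runs in one stage. This transition state is the exo one, with the amide carbonyl group s-trans to the reacting C7-C3 double bond, and its reacting atoms form a ring of five atoms.

How far apart do the atoms of the new bonds stand there? The optimised structure has O5-C3 at 2.02 Å at the transition state. The forecast of 2.05 Å for O5-C3 is 0.03 Å longer than the calculated value and counts as a hit. The other new bond stands in the same structure, with C1-C7 at 2.29 Å. For this contact, the forecast of 2.35 Å for C1-C7 is 0.06 Å longer than the calculated value and counts as a hit. The finished ring carries O5-C3 at 1.42 Å at the product end of the path and C1-C7 at 1.55 Å.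

How far have the bonds changed at the saddle point? The bond orders are of Wiberg's kind, in the IAO basis and the charges are IAO charges, at B3LYP-D3(BJ)/def2-SVP. The two new bonds show an O5-C3 bond order of 0.40 at the transition state and a C1-C7 bond order of 0.33. The three bonds already present in the partners show a C1-S4 bond order of 1.34, a C7-C3 bond order of 1.47 and an S4-O5 bond order of 1.11. O5-C3 stands at 42% of its change in bond order, and C1-C7 stands at 34% of its change in bond order. On average the two forming bonds stand at 38% of their change in bond order, and the structure has a synchronicity of 0.90 at the transition state. The blind forecast that the transition state would be central does not hold: this is an early transition state.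

What does it cost to bring the partners into this shape? Unless something else is named, an energy here is an electronic energy at ωB97M-V/def2-TZVP on geometries from B3LYP-D3(BJ)/def2-SVP in the gas phase, and a barrier is counted from the separated molecules. Partner A needs 14.2 kcal/mol of electronic energy to distort partner A into its transition-state shape at B3LYP-D3(BJ)/def2-SVP in the gas phase. Partner B needs 8.8 kcal/mol of electronic energy to distort partner B into its transition-state shape at B3LYP-D3(BJ)/def2-SVP in the gas phase. Against that cost stands an electronic interaction energy of -17.9 kcal/mol between the two distorted partners at the transition state at B3LYP-D3(BJ)/def2-SVP in the gas phase.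

Which pair of frontier orbitals lies closer? Partner A has the HOMO of partner A at -6.7 eV at B3LYP-D3(BJ)/def2-SVP and the LUMO of partner A at -1.9 eV at B3LYP-D3(BJ)/def2-SVP. Partner B has the HOMO of partner B at -6.9 eV at B3LYP-D3(BJ)/def2-SVP and the LUMO of partner B at -1.2 eV at B3LYP-D3(BJ)/def2-SVP. The gap from the HOMO of partner B to the LUMO of partner A at B3LYP-D3(BJ)/def2-SVP, 5.0 eV, is smaller than the gap from the HOMO of partner A to the LUMO of partner B at B3LYP-D3(BJ)/def2-SVP, 5.5 eV.

Where does the step end? The computed balance of the two sides is a reaction energy in electronic energy between the separate, relaxed molecules of the two sides at ωB97M-V/def2-TZVP//B3LYP-D3(BJ)/def2-SVP in the gas phase that comes to -36.4 kcal/mol.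

How high is the pass, then? One figure is a barrier of 5.2 kcal/mol in electronic energy above the separated molecules at B3LYP-D3(BJ)/def2-SVP in the gas phase. The calculation gives, as the figure for the question put above, a barrier of 17.0 kcal/mol in electronic energy above the separated molecules at ωB97M-V/def2-TZVP//B3LYP-D3(BJ)/def2-SVP in the gas phase. The blind forecast of 17.0 kcal/mol for the barrier in electronic energy above the separated molecules at ωB97M-V/def2-TZVP//B3LYP-D3(BJ)/def2-SVP in the gas phase is exactly the calculated value and counts as a hit.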